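How high is the barrier of the step `C(c1c([nH][nH]c1=O)-c1cc(ccc1)Br)c1c2ccccc2cc[c:6]1[O-:2].c1cc(F)ccc1[CH2:7][Br:4]>>c12c([c:6](ccc1cccc2)[O:2][CH2:7]c1ccc(cc1)F)Cc1c([nH][nH]c1-c1cccc(c1)Br)=O.[Br-:4]`, and how long are O2-C7 and C7-Br4 at its transition state?

The forecaster saw the structures and the bonds that change; it saw no number of the calculation. What happens here is a substitution of halide by an aryloxide. In the reactants O2 is bonded to ring carbon C6 and carries the negative charge, while C7 is a methylene carbon bonded to Br4 and to the fluorinated ring. In the products O2 is bonded to both C6 and C7, and Br4 is a bromide ion. O2-C7 forms and C7-Br4 breaks.

The forecaster reasoned that the oxide would be a soft nucleophile with its charge spread over the naphthalene ring. It reasoned that acidic hydrogens of the neighbouring ring could stabilise the oxide. That stabilisation should be partly lost as O2 donates into C7, and the barrier should rise somewhat. The benzylic position and an excellent leaving group should work the other way. The forecaster thought that the para fluorine would have little effect. The forecaster assumed that the entropy penalty would be small because both states were bimolecular assemblies. The forecaster expected an early to moderately central transition state because it judged the step clearly exothermic. It reasoned that C7-Br4 would be stretched moderately and that O2-C7 would stay well above its final length.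

The origin of structures and energies is a neural network potential named OrbMol v2. Barriers start from the complex of both partners, as gas-phase free energy (Grimme's treatment of low modes, 298 K, 1 atm), unless noted. The calculation shows a barrier that comes to 13.7 kcal/mol. The blind forecast of 14.0 kcal/mol for the barrier turned out 0.3 kcal/mol too high. The path was followed from one starting conformer.

Wiberg bond orders and charges are from GFN2-xTB. Three bonds at O2 and C7 carry a bond order of 0.48 for C7-Br4 in the transition state, a bond order of 0.28 for O2-C7 and a bond order of 1.30 for C6-O2.

For the bond to bromine, the optimised structures have a C7-Br4 length of 1.98 Å at the reactant end of the path and C7-Br4 measuring 2.46 Å in the transition structure. The forecast of 2.30 Å for C7-Br4 turned out 0.16 Å too short. For the bond to oxygen, the corresponding structures have O2-C7 of length 1.43 Å at the path's end and O2-C7 measuring 2.08 Å at the transition state. The guess of 2.02 Å for O2-C7 proved 0.06 Å too short. The potential approximates ωB97M-V in def2-TZVPD.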